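At the reactant end of the path stand two separate molecules, the ketene `O=[C:8]=[C:3](F)F` and the alkyne `CCC(C)(C)[C:6]#[CH:4]`. In the ketene, C8 carries the oxygen atom and is doubly bonded to C3, and C3 bears both fluorine atoms. In the alkyne, C6 and C4 are joined by a triple bond; C4 is the terminal carbon and carries a hydrogen atom, while C6 bears a branched alkyl group of five carbon atoms. The step as drawn reads `O=[C:8]=[C:3](F)F.CCC(C)(C)[C:6]#[CH:4]>>CCC(C)(C)[C:6]1=[CH:4][C:3](F)(F)[C:8]1=O`. The step drawn here, read from left to right, is a [2+2] cycloaddition of a ketene with an alkyne to a cyclobutenone. Comparing the two sides of the drawing shows which connections are new. Two bonds form: C3-C4 joins the fluorinated carbon to the terminal alkyne carbon, and C8-C6 joins the carbonyl carbon to the substituted alkyne carbon. C3-C8 drops to a single bond. C6-C4 is drawn triple on the left and double on the right. The drawn product holds a four-membered ring with a ketone on one ring carbon, two fluorine atoms on the neighbouring ring carbon, and a ring double bond that carries the alkyl group at one end and a hydrogen atom at the other. Of the four ring atoms, C3 and C8 come from the ketene, C4 and C6 from the alkyne.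

Two conventions apply from here on. The bond orders are of Wiberg's kind, in the IAO basis, and unless something else is named, an energy here is an electronic energy at B3LYP-D3(BJ)/def2-SVP in the gas phase and a barrier is counted from the complex of the two partners.

Where does the transition state lie? At the transition state the two forming bonds stand, on average, at 22% of their change in bond order; under 40% counts as early and over 60% as late, so it is early; the per cent of the stretch measures something else, the place on the way. How high does it stand? The computed climb to the saddle point is a barrier of 6.9 kcal/mol above the complex of the two partners, in electronic energy at B3LYP-D3(BJ)/def2-SVP in the gas phase. Beside it stands a barrier of 9.1 kcal/mol above the complex of the two partners, in electronic energy at ωB97M-V/def2-TZVP//B3LYP-D3(BJ)/def2-SVP in the gas phase.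

C8-C6 and C3-C4 are the two forming bonds to compare. Do they change in one go, or one after the other? Along the path C8-C6 changes before C3-C4. The path has a single stage. Which of the two has come further at the transition state? At the transition state, C8-C6 is further along than C3-C4. At what point of the stretch does each bond reach half of its change? C8-C6 reaches half of its change at 24% of the stretch of the path in which the bonds change, and C3-C4 reaches half of its change at 68% of that stretch.

The pair C8-C6 and C3-C4 is the one to look at along the path: at 25% of the stretch of the path in which the bonds change, the electronic energy at B3LYP-D3(BJ)/def2-SVP in the gas phase is 6.0 kcal/mol above the complex of the two partners, with C3-C4 at 2.68 Å (bond order 0.17), C8-C6 at 1.73 Å (0.55). C3 and C4 are the atoms to look at next: at 75% of that stretch the energy is -6.5 kcal/mol, with C3-C4 at 2.12 Å (bond order 0.58), C8-C6 at 1.52 Å (0.88). The point at 75% of that stretch is not the path's end: its energy stands 62.1 kcal/mol above the minimum at the product end of the path. The calculation gives a reaction energy that comes to -68.6 kcal/mol between the minima at the two ends of the path, in electronic energy at B3LYP-D3(BJ)/def2-SVP in the gas phase.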